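`C[CH:3]1OC(=O)[C:8]1=O.O=[C:6]=[O:9]`

What separates the barrier of this step between two kinds of calculation on one set of geometries, where does that gap place the step among its class, and what allowance belongs to a next step of the class? On the reacting carbon C3 in `C[CH:3]1OC(=O)[C:8]1=O.O=[C:6]=[O:9]>>C[CH:3]1OC(=O)[C:8](=O)[O:9][C:6]1=O` sit a methyl group, a hydrogen and the ring oxygen, and next to C8 stands the lactone carbonyl carbon. A class here gathers steps in which the same bonds change; in this step a carbon-carbon bond forms, a carbon-oxygen bond forms, a carbon-carbon bond breaks and a carbon-oxygen double bond becomes a single bond; its fellow members are steps that start from two molecules, from a public data set, recomputed here. Membership goes by the changing bonds and by which of them share an atom, not by what else the molecules bear; the largest member has 10 non-hydrogen atoms. One molecule, `C[CH:3]1OC(=O)[C:8]1=O`, is a four-membered lactone, and its ring holds C3, C8, the lactone carbonyl carbon and one oxygen. C3 is the ring carbon bonded to that oxygen, and C8 is a ketone carbon with its own doubly bonded oxygen. The other molecule, `O=[C:6]=[O:9]`, is carbon dioxide, with C6 as its central carbon, doubly bonded to O9 and to a further oxygen. C3-C8, the ring bond between the methyl-bearing carbon and the ketone carbon, breaks. C3-C6 forms and joins C3 to the carbon of carbon dioxide. C8-O9 forms and joins the ketone carbon to one oxygen of carbon dioxide. C6-O9 drops to a single bond. At the saddle point the reacting atoms C3, C6, O9 and C8 form a ring of four atoms. The product, `C[CH:3]1OC(=O)[C:8](=O)[O:9][C:6]1=O`, holds a six-membered ring, in which O9 links two carbonyl carbons, C6 and C8, as an anhydride oxygen, and C3 now bears C6. Barriers from the separated molecules, in electronic energy, in the gas phase, on geometries optimised at B3LYP-D3(BJ)/def2-SVP. At M06-2X/def2-TZVP this step's barrier is 63.7 kcal/mol, at ωB97M-V/def2-TZVP 63.5 kcal/mol: a move by -0.2 kcal/mol. Of its class 73 steps are computed alike: for them that move has a median of +0.9 kcal/mol, and eight of ten lie between -0.5 kcal/mol and +1.5 kcal/mol: this step lies inside that span. A median move of +0.9 kcal/mol is less than the scatter around it: the allowance counts for more than the median; for a next step computed alike expect the barrier at ωB97M-V/def2-TZVP within 1.4 kcal/mol of its barrier at M06-2X/def2-TZVP plus the class's median: it held in eight of ten or more of these steps. If nothing is added, this step's barrier at M06-2X/def2-TZVP is 0.2 kcal/mol off the one at ωB97M-V/def2-TZVP; with the median added the sum reads 64.6 kcal/mol and misses by 1.1 kcal/mol: within the allowance; for this one step adding the median widens the miss. The 73 steps counted include this step.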